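Can you walk me along the path of this reaction, `C1CC[CH:7]=[N+:2]([O-:8])C1.C[C:1]#[C:4]CO>>C[C:1]1=[C:4](CO)[C@H:7]2CCCC[N:2]2[O:8]1`, from one end to the other?

Gladly. Start at the reactant end, with the structures as drawn. The left-hand molecule is a ring of six atoms: five carbons and N2. N2 carries the formal plus charge, is double-bonded to C7 and single-bonded to O8, and O8, outside the ring, carries the formal minus charge. C7 bears one hydrogen, and the other four ring carbons are methylene groups. The second molecule is an open chain built around the triple bond C1-C4. C1 bears a methyl group, and C4 bears a hydroxymethyl group.

As drawn, from left to right, this step is a 1,3-dipolar cycloaddition of a nitrone to an alkyne.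

Now read the right-hand side of the arrow and compare it atom by atom. C7 is bonded to C4, and O8 is bonded to C1, so two bonds form: C7-C4 and O8-C1. C7-N2 drops to a single bond. C4-C1, a triple bond on the left, stands as a double bond on the right. Walk round C1, C4, C7, N2 and O8 and you come back to where you began, so a new ring of five atoms closes. It shares C7-N2 with the old ring of six atoms. The ring molecule supplies three of the five atoms, C7, N2 and O8, and the chain supplies two, C1 and C4. The methyl group stays on C1 and the hydroxymethyl group stays on C4, drawn unchanged.

Two conventions hold for everything below. Throughout, the level is B3LYP-D3(BJ)/def2-SVP in the gas phase, the energies are given in electronic energy and a barrier is counted from the complex of the two partners, unless something else is named. Also, bond orders are Wiberg bond orders in the IAO basis.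

Look at C7-C4 and O8-C1: once 3% of the stretch of the path in which the bonds change lies behind, the electronic energy at B3LYP-D3(BJ)/def2-SVP in the gas phase has come to 7.9 kcal/mol above the complex of the two partners; C7-C4 measures 2.68 Å (bond order 0.05), O8-C1 measures 2.49 Å (0.06).

Where does the transition state lie? The transition state comes at 44% of the stretch of the path in which the bonds change.

How high is it? The calculation finds an 18.4 kcal/mol barrier at B3LYP-D3(BJ)/def2-SVP in the gas phase, in electronic energy, above the complex of the two partners. Right beside it stands a 20.3 kcal/mol barrier at ωB97M-V/def2-TZVP//B3LYP-D3(BJ)/def2-SVP in the gas phase, in electronic energy, above the complex of the two partners.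

How far have the two forming bonds come at that saddle point? The two forming bonds have made 34% of their change in bond order at the transition state, on average: by that measure (under 40% early, over 60% late) it is early; where it lies on the way, in per cent of the stretch, is another measure.

Along the path the bonds change in one stage.

Return now to C7-C4 and O8-C1 at the saddle point: once 44% of the stretch of the path in which the bonds change lies behind, the electronic energy at B3LYP-D3(BJ)/def2-SVP in the gas phase has come to 18.4 kcal/mol above the complex of the two partners; C7-C4 measures 2.18 Å (bond order 0.36), O8-C1 measures 2.06 Å (0.33).

At 44% of that stretch the path is not yet at its end: the energy there lies 55.0 kcal/mol above the minimum at the product end of the path. The step has a -36.6 kcal/mol reaction energy at B3LYP-D3(BJ)/def2-SVP in the gas phase, in electronic energy, between the minima at the two ends of the path.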